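What could the forecaster see, and what not? It could see the two drawn molecules, the list of bonds that change, and the question asked. It could see no energy, no length, no bond order. I start where it started, with the structures.

The whole step is `C/[CH:3]=[O+:4]\[C-:9](C)O.O[CH3:1]>>C[CH:3]([O:4][CH:9](C)O)[CH2:1]O`. To fix the names, partner A is `C/[CH:3]=[O+:4]\[C-:9](C)O`, which bears C3, O4 and C9, and partner B is `[CH3:1]O`, which bears C1 and H1. In partner A the oxygen O4 carries a formal positive charge and C9 a formal negative one. O4 sits between C3 and C9. C9 bears a hydroxyl group and a methyl group. C3 bears a methyl group. In partner B the carbon C1 bears a hydroxyl group and H1. The bookkeeping is plain. C1-H1 breaks. C9-H1 forms. C3-C1 forms.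

Now the forecast, retold. The forecaster reasoned that C9 would act as the base and C3 as the electrophile. It thought the hydroxyl group on C9 would make that carbon a stronger base. The forecaster judged that H1 would have almost no acidity, so that its removal should be costly. It also expected the cyclic arrangement of the reacting atoms to add to the cost. The forecaster argued that partner A would lie high in energy, so that the step should release much energy. That release was expected to pull the barrier below the cost of a neutral activation of such a bond. From these two opposing pulls it guessed its barrier.

On geometry, the forecaster pictured C1-H1 as stretched beyond its normal length at the saddle point. It expected the transfer of H1 to run in front and C3-C1 to remain long. The forecaster concluded that the transition state would be central.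

That is all it had. Now I go through the calculation, one item at a time.

I begin with the bond that breaks. The optimised saddle point has a C1-H1 distance of 1.34 Å at the transition state. On this length, the forecast of 1.40 Å for C1-H1 came out 0.06 Å too long, which counts as a hit.

Next the carbon-carbon contact. Here the structure shows a C3-C1 distance of 2.60 Å. The forecast of 2.15 Å for C3-C1 came out 0.45 Å too short.

I also want the motion at the saddle point. The structure carries a single imaginary frequency of 1371i cm-1. Within that mode, of the stretching of the three forming and breaking bonds in the imaginary mode, C1-H1 makes up 51%, and of the stretching of the three forming and breaking bonds in the imaginary mode, C9-H1 makes up 49%.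

Then the energy. A convention comes with it: energies are given in electronic energy at M06-2X/def2-TZVP//B3LYP-D3(BJ)/def2-SVP in the gas phase, unless something else is named, and a barrier is counted from the separated molecules. At the level of the geometry I find a barrier in electronic energy above the separated molecules at B3LYP-D3(BJ)/def2-SVP in the gas phase that comes to 15.1 kcal/mol. The refined energy yields a barrier in electronic energy above the separated molecules at M06-2X/def2-TZVP//B3LYP-D3(BJ)/def2-SVP in the gas phase that comes to 21.0 kcal/mol. The blind forecast of 32.0 kcal/mol for the barrier in electronic energy above the separated molecules at M06-2X/def2-TZVP//B3LYP-D3(BJ)/def2-SVP in the gas phase came out 11.0 kcal/mol too high.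

What makes up the cost at the geometry level? Bending partner A into shape takes an electronic distortion energy of partner A of 20.7 kcal/mol at B3LYP-D3(BJ)/def2-SVP in the gas phase. Partner B needs an electronic distortion energy of partner B of 22.0 kcal/mol at B3LYP-D3(BJ)/def2-SVP in the gas phase. Against these stands an electronic interaction energy of -27.7 kcal/mol between the two distorted partners at the transition state at B3LYP-D3(BJ)/def2-SVP in the gas phase.

The remaining question is where the saddle point lies on the path. For that I need bond orders, and bond orders are Wiberg bond orders in the IAO basis, at B3LYP-D3(BJ)/def2-SVP. Bond by bond, C1-H1 has covered 44% of the way to its product bond order at the transition state, and C9-H1 has covered 45% of the way to its product bond order. For the carbon-carbon bond, C3-C1 has covered 29% of the way to its product bond order. As a mean, on average the three forming and breaking bonds stand at 40% of their change in bond order. As to the position, the blind forecast that the transition state would be central does not hold: the saddle point is early.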